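`[CH2:1]=[N+:7]=[N-:8].C[C:6]#[C:9]CO>>C[C:6]1=[C:9](CO)[N:8]=[N:7][CH2:1]1`

`C[CH:1]=[N+:7]=[N-:8].C[C:6]#[C:9]CO>>C[C@@H:1]1[N:7]=[N:8][C:9](CO)=[C:6]1C`

Taken from left to right as drawn, each of the two reactions is a 1,3-dipolar cycloaddition of a diazo compound to an alkyne.

Both the hydrogen member and the methyl member have on the left-hand side the same alkyne, with C6 and C9 joined by a triple bond, and a diazo compound with the chain C1, N7, N8, in which N7 bears a formal positive charge and N8 a formal negative charge. On the right-hand side of each stands a single molecule with a five-membered ring of C1, N7, N8, C9 and C6. Two bonds are new there: C1-C6 and N8-C9. Gone are one of the two bonds between C1 and N7 and one of the three between C6 and C9: C1-N7 drops to a single bond, and C6-C9 drops to a double bond. The two formal charges are gone as well. In the hydrogen member, C1 carries two hydrogens; in the methyl member, a methyl group stands in place of one of them. On both sides this group is bonded directly to C1, an atom whose bonds change. On the right-hand side of the methyl member, C1 is a stereocentre, drawn in one configuration.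

The same structures, those optimised at B3LYP-D3(BJ)/def2-SVP, are used at both levels; only the level changes; the reaction energies stay electronic and in the gas phase; lower means more negative or less positive, and a lower member is named only where the two differ by more than 1.0 kcal/mol; right-hand side less left-hand side, taken between the separate, relaxed molecules of the two sides: that is either member's reaction energy.

Taken at B3LYP-D3(BJ)/def2-SVP, the reaction energy is -55.4 kcal/mol in the hydrogen member's case and -57.1 kcal/mol in the methyl member's; the two differ by 1.7 kcal/mol, with the methyl member the lower.

For the reaction energy at B3LYP-D3(BJ)/def2-TZVP the calculation returns -50.0 kcal/mol for the hydrogen member and -51.7 kcal/mol for the methyl member: a difference of 1.7 kcal/mol, and the methyl member lies lower.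

The difference, the methyl member's reaction energy less the hydrogen member's, is what a formal exchange would cost or give: the methyl member's reaction forwards together with the hydrogen member's backwards.

On going from B3LYP-D3(BJ)/def2-SVP to B3LYP-D3(BJ)/def2-TZVP the reaction energy of the hydrogen member shifts by +5.4 kcal/mol, the one of the methyl member by +5.4 kcal/mol: the difference stays at -1.7 kcal/mol, the same to the tenth.

In this class, where 566 pairs of 491 reactions are counted, the median shift of a reaction energy is 5.3 kcal/mol in size, the median change of a difference 0.6 kcal/mol; eight in ten differences change by 1.2 kcal/mol or less; a lower member is named at B3LYP-D3(BJ)/def2-SVP in 448 pairs; at B3LYP-D3(BJ)/def2-TZVP that member stays lower in 390, gives way in 3, and the call is too close in 55; this pair is one of the pairs counted for the class.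

Looking ahead to the next pair of this class, the difference at B3LYP-D3(BJ)/def2-TZVP can be put equal to the one at B3LYP-D3(BJ)/def2-SVP, a rule that is off by 1.2 kcal/mol or less eight times out of ten; in 390 of the 448 ranked pairs the lower member stays the same; for a single reaction energy the median shift is 5.3 kcal/mol: at least twice a difference's 0.6 kcal/mol; whether either level is right in itself, these counts do not say.

The rule holds exactly here: the difference is the same to the tenth at both settings; and the methyl member keeps the lower reaction energy from B3LYP-D3(BJ)/def2-SVP to B3LYP-D3(BJ)/def2-TZVP.

How often such an estimate holds was counted on some computed cases of the class; for further cases it may hold less often.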